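`C=CC[N+:5](=[CH2:4])[O-:7].FC(F)(F)C(F)(F)[CH:1]=[CH2:6]`

Take nothing on trust; start with the ring. The atoms in which the bonds change are C4, N5 and O7 of one molecule and C1 and C6 of the other, and they make up a ring of five atoms in an endo arrangement. The three-atom partner is `C=CC[N+:5](=[CH2:4])[O-:7]`: a methylene end C4 doubly bonded to a positively charged N5, which carries a negatively charged O7 and an allyl group. The two-atom partner is `FC(F)(F)C(F)(F)[CH:1]=[CH2:6]`: an alkene in which C1 bears the pentafluoroethyl group and C6 is the free methylene end. The product is `C=CC[N:5]1[CH2:4][C@@H:1](C(F)(F)C(F)(F)F)[CH2:6][O:7]1`, a saturated ring of five atoms with nitrogen and oxygen side by side.

What has to happen can be read from these drawings. C4-C1 forms. O7-C6 forms. C4-N5 drops to a single bond, and C1-C6 drops to a single bond as well. The carbon that bears the fluorinated chain ends up next to C4, and the methylene end of the alkene ends up on oxygen.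

The drawings leave several things open. Do the two new bonds change one by one or as a pair? Where on the path does the transition state lie? How high is the barrier? Each of these needs a number, and each number needs its convention fixed beforehand. For the bonds, bond orders are Wiberg bond orders in the IAO basis. For the energies, energies are given in electronic energy at B3LYP-D3(BJ)/def2-SVP in the gas phase, unless something else is named, and a barrier is counted from the complex of the two partners.

Now walk the path from the reactant end. The things to look at on the climb are the two gaps across the ring, carbon to carbon and oxygen to carbon, and the price paid so far. In the calculation, 26% into the stretch of the path in which the bonds change, the electronic energy at B3LYP-D3(BJ)/def2-SVP in the gas phase stands at 6.2 kcal/mol above the complex of the two partners; C4-C1 is 2.52 Å long (bond order 0.13), O7-C6 is 2.28 Å long (0.17).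

A single point cannot tell how the pair of contacts behaves over the whole stretch, so that question has to be put to the entire path. According to the computed bond orders, along the path O7-C6 and C4-C1 change together.

Where is the top of the climb? As the calculation locates it, the transition state lies at 51% of the stretch of the path in which the bonds change. How high is it? The path's own summit stands for a barrier of 10.0 kcal/mol in electronic energy above the complex of the two partners at B3LYP-D3(BJ)/def2-SVP in the gas phase. A sceptic asks for a second opinion on the same geometry, and the second method returns a barrier of 13.1 kcal/mol in electronic energy above the complex of the two partners at ωB97M-V/def2-TZVP//B3LYP-D3(BJ)/def2-SVP in the gas phase.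

What remains is the product end. There the questions are what lengths the two contacts have taken on, what bond orders go with them, and where the energy stands relative to the starting complex. Close to the end of the stretch, 97% into the stretch of the path in which the bonds change, the electronic energy at B3LYP-D3(BJ)/def2-SVP in the gas phase stands at 16.4 kcal/mol below the complex of the two partners; C4-C1 is 1.68 Å long (bond order 0.90), O7-C6 is 1.54 Å long (0.90).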